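Seeing the two molecules side by side, the forecaster thought of an oxygen handed over in a single event. It reasoned that the outer oxygen of the peroxy group would reach both alkene carbons at once, that the peroxide bond would give way meanwhile, and that the proton would cross to the carbonyl oxygen as an afterthought. The forecaster pictured the proton transfer as a relaxation that should trail the electronic reorganisation. The hydroxyl bond was therefore expected to stay close to its ordinary length, while the peroxide bond should be stretched well beyond its own. For the barrier, the forecaster argued that the methyl group would help the attack and that the chlorine on the same carbon would hinder it. The forecaster concluded that the alkene should react a little less readily than a plainly alkylated one. With the oxygen-oxygen cleavage and the carbon-oxygen bonds expected to be midway and the proton expected to trail, the forecaster judged that the transition state would be central.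

What has to be fixed before any of this can be tested? The names, to begin with: partner A is `[CH2:3]=[C:10](C)Cl`, which bears C3 and C10, and partner B is `C[C:1](=[O:5])[O:7][OH:2]`, which bears C1, O2, O5, H2 and O7. The drawn reaction is `C[C:10](Cl)=[CH2:3].C[C:1](=[O:5])[O:7][OH:2]>>C[C@:10]1(Cl)[CH2:3][O:2]1.C[C:1]([OH:5])=[O:7]`. C3-O2 and C10-O2 form, which closes the three-membered ring of `C[C@:10]1(Cl)[CH2:3][O:2]1`. O2-O7 breaks and O2-H2 breaks, while H2-O5 forms and gives `CC(=O)O`.

How long is the peroxide bond at the saddle point? Its starting value is needed for scale, and the optimised structures show an O2-O7 distance of 1.43 Å at the reactant end of the path. Then comes an O2-O7 distance of 1.87 Å at the transition state. On this length, the forecast of 1.85 Å for O2-O7 came out 0.02 Å too short, which counts as a hit.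

What of the proton? The bond that carries it has an O2-H2 distance of 0.99 Å at the reactant end of the path, and the saddle point has an O2-H2 distance of 1.02 Å at the transition state. The forecast of 1.05 Å for O2-H2 came out 0.03 Å too long, which counts as a hit. The accepting oxygen can be placed too: O2-H2 at the transition state, 1.02 Å, is shorter than H2-O5, 1.61 Å.

Where does O2 stand between the two carbons? In the computed geometry, C10-O2 at the transition state, 2.25 Å, is longer than C3-O2, 1.89 Å.

Is this stationary point a saddle point at all, and what moves in it? The frequency analysis returns a single imaginary frequency of 476i cm-1. Within that mode, of the stretching of the several forming and breaking bonds in the imaginary mode, C3-O2 makes up 47%, and of the stretching of the several forming and breaking bonds in the imaginary mode, O2-O7 makes up 31%.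

How high is the climb? A convention must be stated: energies are given in electronic energy at ωB97M-V/def2-TZVP//B3LYP-D3(BJ)/def2-SVP in the gas phase, unless something else is named, and a barrier is counted from the separated molecules. A look at the parts of the barrier is possible at the level of the geometry, where the 2.6 kcal/mol of electronic energy to distort partner A, the 29.3 kcal/mol of electronic energy to distort partner B and the electronic interaction energy of -17.5 kcal/mol between them add up to the barrier of 14.4 kcal/mol in electronic energy above the separated molecules at B3LYP-D3(BJ)/def2-SVP in the gas phase. At the reference level the calculation yields a barrier in electronic energy above the separated molecules at ωB97M-V/def2-TZVP//B3LYP-D3(BJ)/def2-SVP in the gas phase that comes to 26.9 kcal/mol. Set against that value, the blind forecast of 17.5 kcal/mol for the barrier in electronic energy above the separated molecules at ωB97M-V/def2-TZVP//B3LYP-D3(BJ)/def2-SVP in the gas phase came out 9.4 kcal/mol too low.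

How far has each bond come at this point? Lengths alone leave that open, and a measure has to be named: bond orders are Wiberg bond orders in the IAO basis and charges are IAO charges, at B3LYP-D3(BJ)/def2-SVP. By that measure O2-O7 stands at 51% of its change in bond order at the transition state, and C3-O2 stands at 47% of its change in bond order. For the second carbon, C10-O2 stands at 23% of its change in bond order. The oxygen thus reaches the two carbons less evenly than the forecaster expected, with C10-O2 lagging behind C3-O2. For the proton's two bonds, H2-O5 stands at 12% of its change in bond order, and O2-H2 stands at 11% of its change in bond order. Over all five, the several forming and breaking bonds have made 29% of their change in bond order on average. As to the position of the saddle point on the path, the blind forecast that the transition state would be central does not hold: this is an early transition state.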